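The ring to start from is `C[C@H]1C=C(c2ccccc2Cl)CN=N1`, with six ring atoms: two nitrogens and four carbons. In the labelled form, `C[C@H:2]1[CH:3]=[C:4](c2ccccc2Cl)[CH2:9][N:1]=[N:7]1`, the nitrogens N1 and N7 are joined by a double bond. A methyl group and one hydrogen sit on C2, the ring carbon bonded to N7. C9, the ring carbon bonded to N1, is a methylene group. Between these two carbons lie C3, which bears one hydrogen, and C4, which carries a phenyl group with a chlorine at its ortho position. C3 and C4 are joined by the ring's one carbon-carbon double bond.

Which bonds change? C2-N7 breaks and C9-N1 breaks, and N1-N7 becomes the triple bond of departing dinitrogen, `N#N`. In the remaining chain, C2-C3 gains double-bond character, C4-C9 gains double-bond character, and C3-C4 drops to a single bond. The whole change is written `C[C@H:2]1[CH:3]=[C:4](c2ccccc2Cl)[CH2:9][N:1]=[N:7]1>>C/[CH:2]=[CH:3]/[C:4](c1ccccc1Cl)=[CH2:9].[N:1]#[N:7]`.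

Where, then, is the fork? Both paths change this same list of bonds, and they go by the geometry of the new alkene. The E-alkene path ends in `[CH2:9]=[C:4](/[CH:3]=[CH:2]/C)c1ccccc1Cl`, with the methyl group and C4 trans across C2-C3. The Z-alkene path ends in `[CH2:9]=[C:4](/[CH:3]=[CH:2]\C)c1ccccc1Cl`, with the two cis. It is written from `C[C@@H:2]1[CH:3]=[C:4](c2ccccc2Cl)[CH2:9][N:1]=[N:7]1`, the same ring with the opposite sense drawn at C2. The two starting rings as drawn are mirror images, and either enantiomer can take either path.

The forecaster reasoned that the methyl group on C2 would decide the outcome. The forecaster pictured a flattening ring at the transition state. On the E-alkene path the methyl group was expected to point away from the ring. On the Z-alkene path it would have to tuck toward the interior of the flattening ring. The forecaster argued that this inside methyl group would press on C9 and on the chlorophenyl group of the emerging diene, but was mistaken about the chlorophenyl group, which points outward from the ring, away from the methyl group. The forecaster reasoned that the transition state would carry much diene character and that the Z-alkene transition state would inherit the burden of its product. Dinitrogen loss was thought to be the same for both. The forecaster expected that the E-alkene path would have the lower barrier by a clear gap.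

Barriers are counted from the reactant at its lowest located minimum; unless something else is named they are given in electronic energy, in the gas phase, at ωB97M-V/def2-TZVP//B3LYP-D3(BJ)/def2-SVP. On the order of the two barriers, the blind forecast that the E-alkene path would have the lower barrier holds: the barrier in electronic energy above the reactant at its lowest located minimum at ωB97M-V/def2-TZVP//B3LYP-D3(BJ)/def2-SVP in the gas phase on the Z-alkene path, 19.0 kcal/mol, is higher than that on the E-alkene path, 13.3 kcal/mol. The blind forecast of 4.0 kcal/mol for the gap by which the E-alkene path would lie below the other, both barriers taken in electronic energy above the reactant at its lowest located minimum at ωB97M-V/def2-TZVP//B3LYP-D3(BJ)/def2-SVP in the gas phase, came out 1.7 kcal/mol too small, which counts as a hit.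

The barrier in electronic energy above the reactant at its lowest located minimum at ωB97M-V/def2-TZVP//B3LYP-D3(BJ)/def2-SVP in the gas phase of the E-alkene path lies 5.7 kcal/mol below that of the Z-alkene path, and the E-alkene path is favoured over the Z-alkene path, of the paths computed. Read from the geometry optimisation itself, the barrier in electronic energy above the reactant at its lowest located minimum at B3LYP-D3(BJ)/def2-SVP in the gas phase on the Z-alkene path, 15.2 kcal/mol, is higher than that on the E-alkene path, 10.0 kcal/mol. Between the two ends of each path, the reaction energy in electronic energy between the separate, relaxed molecules of the two sides at ωB97M-V/def2-TZVP//B3LYP-D3(BJ)/def2-SVP in the gas phase on the Z-alkene path, -32.7 kcal/mol, is higher than that on the E-alkene path, -35.4 kcal/mol.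

What do the two transition states have in common? Bond orders are Wiberg bond orders in the IAO basis, at B3LYP-D3(BJ)/def2-SVP. The two paths are about the same in the C2-N7 distance and the share of its change in bond order that C2-N7 has made, all at the transition state. The next bond to ask about is C9-N1.

The E-alkene path reaches its transition state with C2-N7 at 1.88 Å and C9-N1 at 1.77 Å at the E-alkene transition state, and the Z-alkene path reaches its own with C2-N7 at 1.88 Å and C9-N1 at 1.83 Å at the Z-alkene transition state. C2-N7 and C9-N1 are about equally far along at the Z-alkene transition state. Across the pair, the share of its change in bond order that C9-N1 has made at the Z-alkene transition state, 40%, is larger than that at the E-alkene transition state, 34%.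

Does the C9-N1 distance at the transition state go along with the barrier here?

In this pair the lower barrier in electronic energy above the reactant at its lowest located minimum at ωB97M-V/def2-TZVP//B3LYP-D3(BJ)/def2-SVP in the gas phase goes with the shorter C9-N1 distance at the transition state.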